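`FC(F)(F)/[C:9](=[CH:5]/[C:8](c1ccoc1)=[O:6])[O:7][SiH3:1]`

In the reactant, the silyl group, with three hydrogens on silicon, stands on O7. O7 is attached to C9, and C9 also bears the trifluoromethyl group. C9 is double-bonded to C5, a carbon with one hydrogen. C5 is bonded to C8, a carbonyl carbon that holds O6 and a furan ring. The step as drawn is `FC(F)(F)/[C:9](=[CH:5]/[C:8](c1ccoc1)=[O:6])[O:7][SiH3:1]>>FC(F)(F)[C:9](/[CH:5]=[C:8](/c1ccoc1)[O:6][SiH3:1])=[O:7]`. The step drawn here, read from left to right, is a 1,5-shift of a silyl group between the two oxygens of a silyl enol ether of a 1,3-dicarbonyl compound. O6-Si1 forms and O7-Si1 breaks. In the drawing, C8-C5 rises to a double bond and C9-O7 rises to a double bond, while O6-C8 drops to a single bond and C5-C9 drops to a single bond. The product therefore has the silyl group on O6, with C8 carrying O6 and the furan ring. C9 is now a carbonyl carbon bearing O7 and the trifluoromethyl group.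

From these structures the forecaster pictured a transfer with silicon briefly bound to both oxygens at the saddle point. The forecaster reasoned that silicon would accept a fifth ligand readily. It expected the chain to hold the two oxygens close together. It expected a silyl group with only hydrogens on silicon to expand its coordination willingly, so the transfer should be facile. The forecaster argued that a carbonyl next to the trifluoromethyl group would be destabilized in the product. It reasoned that the trifluoromethyl group should prefer the oxygen-bearing alkene carbon to the carbonyl carbon. It expected the furan ring to conjugate more favourably with a ketone than with an enol ether. The forecaster concluded that the reactant should be the more stable isomer and that the step should be uphill.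

For all that follows, barriers are counted from the minimum at the reactant end of the path; unless something else is named they are given in electronic energy, in the gas phase, at ωB97M-V/def2-TZVP//B3LYP-D3(BJ)/def2-SVP. For the climb to the saddle point, the calculation gives a barrier in electronic energy above the minimum at the reactant end of the path at ωB97M-V/def2-TZVP//B3LYP-D3(BJ)/def2-SVP in the gas phase that comes to 6.3 kcal/mol. The blind forecast of 16.0 kcal/mol for the barrier in electronic energy above the minimum at the reactant end of the path at ωB97M-V/def2-TZVP//B3LYP-D3(BJ)/def2-SVP in the gas phase came out 9.7 kcal/mol too high.

Zero-point energy is the vibrational energy that a molecule retains even in its lowest vibrational state. With that term included, the saddle point stands at a barrier in electronic energy with zero-point energy above the minimum at the reactant end of the path at ωB97M-V/def2-TZVP//B3LYP-D3(BJ)/def2-SVP in the gas phase that comes to 6.2 kcal/mol. Enthalpy comes next, with a barrier in enthalpy above the minimum at the reactant end of the path at ωB97M-V/def2-TZVP//B3LYP-D3(BJ)/def2-SVP in the gas phase that comes to 5.6 kcal/mol. The harmonic treatment of free energy brings a barrier in free energy (harmonic, 1 atm) above the minimum at the reactant end of the path at ωB97M-V/def2-TZVP//B3LYP-D3(BJ)/def2-SVP in the gas phase that comes to 7.4 kcal/mol. Treating the low modes after Grimme yields a barrier in free energy (low modes after Grimme, 1 atm) above the minimum at the reactant end of the path at ωB97M-V/def2-TZVP//B3LYP-D3(BJ)/def2-SVP in the gas phase that comes to 6.8 kcal/mol. The other standard state, taken harmonically, brings a barrier in free energy (harmonic, 1 M) above the minimum at the reactant end of the path at ωB97M-V/def2-TZVP//B3LYP-D3(BJ)/def2-SVP in the gas phase that comes to 7.4 kcal/mol. That standard state with the Grimme treatment yields a barrier in free energy (low modes after Grimme, 1 M) above the minimum at the reactant end of the path at ωB97M-V/def2-TZVP//B3LYP-D3(BJ)/def2-SVP in the gas phase that comes to 6.8 kcal/mol.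

The step ends with a 0.7 kcal/mol reaction energy in electronic energy between the minima at the two ends of the path at ωB97M-V/def2-TZVP//B3LYP-D3(BJ)/def2-SVP in the gas phase. The same two minima show a 0.0 kcal/mol reaction energy in electronic energy between the minima at the two ends of the path at B3LYP-D3(BJ)/def2-SVP in the gas phase. As for the two ends of the path, the blind forecast of 4.0 kcal/mol for the reaction energy in electronic energy between the minima at the two ends of the path at ωB97M-V/def2-TZVP//B3LYP-D3(BJ)/def2-SVP in the gas phase came out 3.3 kcal/mol too high.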